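`CO[C:4]([CH:8]=[CH2:1])=[CH2:2].O=C1C=C(F)C(=O)[CH:7]=[CH:5]1`

Which number do I quote as "the barrier" of this step?

Start with the ring of six atoms in which the bonds change, C1, C8, C4, C2, C5 and C7, and read it off the reaction as drawn: `CO[C:4]([CH:8]=[CH2:1])=[CH2:2].O=C1C=C(F)C(=O)[CH:7]=[CH:5]1>>CO[C:4]1=[CH:8][CH2:1][C@H:7]2C(=O)C(F)=CC(=O)[C@H:5]2[CH2:2]1`. As drawn, from left to right, this step is a Diels-Alder reaction. Two bonds form, C1-C7 and C2-C5. C8-C4 rises to a double bond. C1-C8 drops to a single bond, C4-C2 drops to a single bond and C7-C5 drops to a single bond. The methoxy group stands on C4, and the fluorine stands on the ring that holds C7 and C5. The transition state is exo.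

How high does that saddle point stand? Does its height stay put when the kind of energy changes? And what happens when the level changes while the geometries are kept? Your question has several correct answers, all for this one saddle point.

The setting, unless another is named: electronic energy, ωB97M-V/def2-TZVP//B3LYP-D3(BJ)/def2-SVP, the gas phase; a barrier is measured from the separated molecules. The calculation places the saddle point at a 16.3 kcal/mol barrier at ωB97M-V/def2-TZVP//B3LYP-D3(BJ)/def2-SVP in the gas phase, in electronic energy, above the separated molecules.

From here we walk through the kinds of energy, one at a time. Next comes a 17.8 kcal/mol barrier at ωB97M-V/def2-TZVP//B3LYP-D3(BJ)/def2-SVP in the gas phase, in electronic energy with zero-point energy, above the separated molecules. Going from electronic energy to electronic energy with zero-point energy at B3LYP-D3(BJ)/def2-SVP in the gas phase raises the barrier, counted from the separated molecules, by 1.5 kcal/mol.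

Enthalpy is the next stop, with a 17.2 kcal/mol barrier at ωB97M-V/def2-TZVP//B3LYP-D3(BJ)/def2-SVP in the gas phase, in enthalpy, above the separated molecules. Going from electronic energy to enthalpy at B3LYP-D3(BJ)/def2-SVP in the gas phase moves the barrier, counted from the separated molecules, by 0.9 kcal/mol, which counts as about the same.

Free energy comes after that, and the saddle point stands at a 31.1 kcal/mol barrier at ωB97M-V/def2-TZVP//B3LYP-D3(BJ)/def2-SVP in the gas phase, in free energy (harmonic, 1 atm), above the separated molecules. Going from electronic energy to free energy (harmonic, 1 atm) at B3LYP-D3(BJ)/def2-SVP in the gas phase raises the barrier, counted from the separated molecules, by 14.8 kcal/mol.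

Changing the treatment of the low modes gives a 31.9 kcal/mol barrier at ωB97M-V/def2-TZVP//B3LYP-D3(BJ)/def2-SVP in the gas phase, in free energy (low modes after Grimme, 1 atm), above the separated molecules. Going from electronic energy to free energy (low modes after Grimme, 1 atm) at B3LYP-D3(BJ)/def2-SVP in the gas phase raises the barrier, counted from the separated molecules, by 15.6 kcal/mol.

One choice remains. The standard state of a free energy for dissolved molecules is the reference concentration at which each species is counted.

Counted that way, the harmonic treatment gives a 29.2 kcal/mol barrier at ωB97M-V/def2-TZVP//B3LYP-D3(BJ)/def2-SVP in the gas phase, in free energy (harmonic, 1 M), above the separated molecules. Going from electronic energy to free energy (harmonic, 1 M) at B3LYP-D3(BJ)/def2-SVP in the gas phase raises the barrier, counted from the separated molecules, by 12.9 kcal/mol.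

The other treatment of the low modes gives a 30.0 kcal/mol barrier at ωB97M-V/def2-TZVP//B3LYP-D3(BJ)/def2-SVP in the gas phase, in free energy (low modes after Grimme, 1 M), above the separated molecules. Going from electronic energy to free energy (low modes after Grimme, 1 M) at B3LYP-D3(BJ)/def2-SVP in the gas phase raises the barrier, counted from the separated molecules, by 13.7 kcal/mol.

Now keep the structures and change only the level. With the saddle point and the minima on both sides kept as optimised at B3LYP-D3(BJ)/def2-SVP, the barrier in electronic energy above the separated molecules in the gas phase comes to 9.2 kcal/mol at B3LYP-D3(BJ)/def2-SVP, 6.9 kcal/mol at PBE0-D3(BJ)/def2-SVP, 13.4 kcal/mol at ωB97X-D/def2-SVP and 16.3 kcal/mol at ωB97M-V/def2-TZVP. On one side, going from B3LYP-D3(BJ)/def2-SVP to PBE0-D3(BJ)/def2-SVP//B3LYP-D3(BJ)/def2-SVP, in electronic energy in the gas phase, lowers the barrier, counted from the separated molecules, by 2.3 kcal/mol. On the other side, going from B3LYP-D3(BJ)/def2-SVP to ωB97X-D/def2-SVP//B3LYP-D3(BJ)/def2-SVP, in electronic energy in the gas phase, raises the barrier, counted from the separated molecules, by 4.2 kcal/mol.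

Where does the step lead? The product is `COC1=CC[C@H]2C(=O)C(F)=CC(=O)[C@H]2C1`. The step has a reaction energy of -30.7 kcal/mol at B3LYP-D3(BJ)/def2-SVP in the gas phase, in electronic energy, between the minima at the two ends of the path. The path shows a reaction energy of -34.7 kcal/mol at ωB97M-V/def2-TZVP//B3LYP-D3(BJ)/def2-SVP in the gas phase, in electronic energy, between the minima at the two ends of the path.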